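`FC(F)(F)C(F)(F)c1c[c:9]([O:2][CH2:11][CH:8]=[CH2:7])[cH:3][cH:6][cH:5]1>>FC(F)(F)C(F)(F)C1=C[C:9](=[O:2])[C@@H:3]([CH2:7][CH:8]=[CH2:11])[CH:6]=[CH:5]1`

`c1c(C2CC2)[cH:5][cH:6][cH:3][c:9]1[O:2][CH2:11][CH:8]=[CH2:7]>>C1=C(C2CC2)[CH:5]=[CH:6][C@H:3]([CH2:7][CH:8]=[CH2:11])[C:9]1=[O:2]`

The pair shown is made of two reactions of a single class: from left to right as drawn, a Claisen-type [3,3]-sigmatropic rearrangement of an allyl vinyl or allyl aryl ether, sulfide or amine each time.

Same in both the pentafluoroethyl member and the cyclopropyl member: the left-hand side is an allyl aryl ether, a benzene ring with an allyl group on oxygen, and the right-hand side is a cyclohexadienone with an allyl group on a ring carbon. Atom by atom, the ether has O2 on ring carbon C9, C11 as the methylene bonded to O2, then C8, then C7 as the terminal alkene carbon. C3 is the ring carbon bonded to C9 that carries a hydrogen. On the right-hand side, C3-C7 is a new bond and O2-C11 is gone. C3 now carries the allyl group as well as its hydrogen. C9-O2 rises to a double bond, the ketone carbonyl. C11-C8 rises to a double bond and C8-C7 drops to a single bond, so the alkene end of the allyl chain is now C11. In the ring, C3-C9 and C3-C6 each drop to a single bond, and C6-C5 rises to a double bond.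

The one changed group is the ring substituent: pentafluoroethyl in the pentafluoroethyl member, cyclopropyl in the cyclopropyl member. On the left-hand side it sits on the unlabelled ring carbon bonded to C5, para to C3 and meta to C9. On the right-hand side it sits on that same carbon, next to C5 and doubly bonded to the unlabelled ring carbon that links it to C9.

Right-hand side less left-hand side, taken between the reactant and the product, each at its lowest located minimum: that is either member's reaction energy; neither the level nor the medium changes: each number is a reaction energy at B3LYP-D3(BJ)/def2-SVP in the gas phase; the structures of reactants and products were optimised once, at B3LYP-D3(BJ)/def2-SVP, and their harmonic frequencies come from that level too; which member has the lower, that is the more negative, reaction energy is said only for differences above 1.0 kcal/mol; zero-point correction means adding, for each molecule, the energy that its harmonic vibrations keep at absolute zero.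

The pentafluoroethyl member has a reaction energy of 13.0 kcal/mol in electronic energy, the cyclopropyl member one of 9.2 kcal/mol; the difference comes to 3.8 kcal/mol, and the lower value belongs to the cyclopropyl member.

In the zero-point-corrected energy the reaction energy of the pentafluoroethyl member is 12.3 kcal/mol and that of the cyclopropyl member 8.5 kcal/mol: a difference of 3.8 kcal/mol, and the cyclopropyl member lies lower.

Subtracting the pentafluoroethyl member's reaction energy from the cyclopropyl member's gives the energy of a formal exchange: the cyclopropyl member's reaction forwards, the pentafluoroethyl member's backwards.

From electronic energy to the zero-point-corrected energy, -0.7 kcal/mol is the shift of the pentafluoroethyl member's reaction energy and -0.7 kcal/mol that of the cyclopropyl member's; the difference is -3.8 kcal/mol both times: unchanged to the tenth.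

Within the class (1,477 counted pairs from 1,515 reactions), by size, reaction energies shift by 0.4 kcal/mol in the median and differences change by 0.2 kcal/mol; eight in ten differences change by no more than 0.4 kcal/mol; of 1,083 pairs with a lower member in electronic energy, that member is still the lower in the zero-point-corrected energy in 1,047, the other one in none, and the call is too close in 36; this pair is part of that count.

For one more pair from the class, take the difference as it stands in electronic energy and use that value in the zero-point-corrected energy: eight pairs out of ten stay within 0.4 kcal/mol; in 1,047 of the 1,083 ranked pairs the lower member stays the same; the 0.2 kcal/mol of a difference compares with 0.4 kcal/mol for a reaction energy on its own: at least double; the 0.4 kcal/mol reflects how the differences scatter, not how accurate the harmonic treatment is.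

In this pair the difference is the same to the tenth at both settings, within the rule's 0.4 kcal/mol; the ranking is the same both times: the cyclopropyl member lies lower in electronic energy and in the zero-point-corrected energy.

How often such an estimate holds was counted on some computed cases of the class; for further cases it may hold less often.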